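`[H]/N=[C:9]1\[CH-:6][N:3](C)[N@+:1]1(C)N`

A: The bonds change within four atoms, N1, C9, C6 and N3, and these reacting atoms form a ring of four atoms at the saddle point. The starting structure is `[H]/N=C1\[CH-]N(C)[N@+]1(C)N`, with labels `[H]/N=[C:9]1\[CH-:6][N:3](C)[N@+:1]1(C)N`.
B: Read it out for me. Where do the formal charges sit?
A: N1 is the positive nitrogen. It carries a methyl group and an amino group and is bonded to C9 and N3. C6 is the carbanion, placed between C9 and N3. C9 bears the exocyclic imine.
B: And the product?
A: `[H]/N=[C:9](\[CH:6]=[N:3]\C)[N:1](C)N`, an open chain. N1-N3 breaks. C6-N3 rises to a double bond. Both formal charges are gone as drawn.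
B: So one bond breaks and none forms. At which level were the structures optimised?
A: At B3LYP-D3(BJ)/def2-SVP, saddle point and both minima; the other levels are single points on those structures.
B: Then my questions. How high is the barrier at each level? How does the energy of ring opening come out at each? By how much does each single-point level shift the barrier?
A: The convention before anything else: energies are given in electronic energy at B3LYP-D3(BJ)/def2-SVP in the gas phase, unless something else is named, and a barrier is counted from the minimum at the reactant end of the path.
B: Good. The barriers, then.
A: For the N1-N3 cleavage, with the saddle point and the minima on both sides kept as optimised at B3LYP-D3(BJ)/def2-SVP, the barrier in electronic energy above the minimum at the reactant end of the path in the gas phase comes to 10.8 kcal/mol at B3LYP-D3(BJ)/def2-SVP, 15.6 kcal/mol at M06-2X/def2-TZVP and 14.7 kcal/mol at ωB97M-V/def2-TZVP.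
B: Now the reaction energies, same order of levels.
A: The geometry's own level yields a reaction energy in electronic energy between the minima at the two ends of the path at B3LYP-D3(BJ)/def2-SVP in the gas phase that comes to -69.9 kcal/mol.
B: The next one?
A: There the opening has a reaction energy in electronic energy between the minima at the two ends of the path at M06-2X/def2-TZVP//B3LYP-D3(BJ)/def2-SVP in the gas phase that comes to -66.3 kcal/mol.
B: And the third?
A: It comes with a reaction energy in electronic energy between the minima at the two ends of the path at ωB97M-V/def2-TZVP//B3LYP-D3(BJ)/def2-SVP in the gas phase that comes to -66.3 kcal/mol.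
B: That leaves the shifts of the barrier.
A: For this saddle point, in electronic energy in the gas phase, the change from B3LYP-D3(BJ)/def2-SVP to M06-2X/def2-TZVP//B3LYP-D3(BJ)/def2-SVP raises the barrier, counted from the minimum at the reactant end of the path, by 4.8 kcal/mol.
B: And the remaining level?
A: Here, in electronic energy in the gas phase, the change from B3LYP-D3(BJ)/def2-SVP to ωB97M-V/def2-TZVP//B3LYP-D3(BJ)/def2-SVP raises the barrier, counted from the minimum at the reactant end of the path, by 3.9 kcal/mol.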